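Two bonds have to be made in `CC(C)[C:7]#[N+:4][O-:9].CC[C:3]#[C:1]C>>CC[c:3]1[c:7](C(C)C)[n:4][o:9][c:1]1C`: C7-C3 and O9-C1. I see none drawn as breaking. N4 stays bonded to C7 and to O9, so C7, N4, O9, C1 and C3 close a ring of five atoms.

Now the second reaction, `CC(C)[C:7]#[N+:4][O-:9].C[C:1]#[C:3]C(F)(F)F>>CC(C)[c:7]1[n:4][o:9][c:1](C)[c:3]1C(F)(F)F`. I compare the two atom by atom. C7 still carries its isopropyl group. C1 still carries its methyl group. C3 carries an ethyl group in one and a trifluoromethyl group in the other. That is the whole change. C3 is an atom that gains a bond, so the change sits right on a reacting atom, and C1, the other end of the triple bond, is its neighbour.

I put my questions down. How high is each barrier? Which new bond answers to the change, C7-C3 on the carbon that carries the group, or O9-C1 on its neighbour? Where does each step end?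

For the energies I fix the terms: the level is ωB97M-V/def2-TZVP//B3LYP-D3(BJ)/def2-SVP in the gas phase, the energies are given in electronic energy and a barrier is counted from the separated molecules, unless something else is named. I take the barrier now. Going from the ethyl member to the trifluoromethyl member lowers the barrier in electronic energy above the separated molecules at ωB97M-V/def2-TZVP//B3LYP-D3(BJ)/def2-SVP in the gas phase by 6.0 kcal/mol, from 16.4 kcal/mol to 10.4 kcal/mol.

Now I go to the saddle points, and I need one more convention: bond orders are Wiberg bond orders in the IAO basis and charges are IAO charges, at B3LYP-D3(BJ)/def2-SVP. The group stands on C3. The bond to ask about next is C7-C3. C7-C3 at the transition state of the trifluoromethyl member, 2.28 Å, is longer than that bond at the transition state of the ethyl member, 2.24 Å. Then I move one atom along, to C1. The bond there is O9-C1. O9-C1 at the transition state of the trifluoromethyl member, 2.27 Å, is shorter than that bond at the transition state of the ethyl member, 2.35 Å. How do the two bonds stand against each other with the new group in place? C7-C3 and O9-C1 are about equally far along at the transition state of the trifluoromethyl member. Where on the path do the saddle points sit? The transition state is early in both members.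

Next I read the charges on the atoms that make the new bonds. I begin at C3, the carrier of the group: the charge on C3 at the transition state of the ethyl member, -0.10 e, is more positive than that at the transition state of the trifluoromethyl member, -0.18 e. Its neighbour C1 comes next: the charge on C1 at the transition state of the ethyl member, -0.01 e, is more negative than that at the transition state of the trifluoromethyl member, 0.07 e. Then O9, the atom that meets C1: the charge on O9 at the transition state of the ethyl member, -0.34 e, and that at the transition state of the trifluoromethyl member, -0.32 e, are about the same.

Both products carry the ring, so I compare the ends of the two steps. The reaction energy in electronic energy between the separate, relaxed molecules of the two sides at ωB97M-V/def2-TZVP//B3LYP-D3(BJ)/def2-SVP in the gas phase for the trifluoromethyl member, -88.3 kcal/mol, is lower than that for the ethyl member, -82.6 kcal/mol.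

How far does the effect on the barrier hang on the method? The barrier in electronic energy above the separated molecules at B3LYP-D3(BJ)/def2-SVP in the gas phase for the trifluoromethyl member, 5.6 kcal/mol, is lower than that for the ethyl member, 12.1 kcal/mol.

I have the two barriers and the two pairs of distances in front of me. Which distance at the transition state goes along with the barrier in this pair?

In this pair the lower barrier in electronic energy above the separated molecules at ωB97M-V/def2-TZVP//B3LYP-D3(BJ)/def2-SVP in the gas phase goes with the shorter O9-C1 distance at the transition state.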